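Let us put the step on the board: `C[C:7](=O)[N:9](C)/[CH:3]=[N:4]/C1OCCO1>>C[C:7](=O)[N:4](C1OCCO1)/[CH:3]=[N:9]/C`. The forecaster pictured the amidine as a conjugated and nearly symmetric relay between its two nitrogens.

We read the drawing with that in mind. On the left the acetyl group sits on N9, which also bears a methyl group and is joined to C3. C3 carries one hydrogen and a double bond to N4. The remaining substituent is a five-membered ring holding two oxygens. On the right the acetyl group sits on N4, and the double bond runs from C3 to N9. So C7-N4 forms and C7-N9 breaks, while C3-N4 drops to a single bond and N9-C3 rises to a double bond. As drawn, from left to right, this step is a 1,3-shift of an acyl group between the two nitrogens of an amidine.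

The forecaster argued that the lone pair on N4 would attack C7 through a cyclic arrangement of C7, N9, C3 and N4. With such a relay the two partial bonds should be of comparable length. The exchange itself should be close to thermoneutral. The forecaster judged that the two ring oxygens would weaken N4 slightly as a nucleophile, but that this would push nothing strongly to either side. The forecaster concluded that the transition state would sit close to the middle of the path.

For the height of the climb, the forecaster expected several costs. The angles at C7 and C3 would be compressed well below their preferred values. The acyl group could not approach N4 along its ideal trajectory. The amide on N9 would have to give up its conjugation. The forecaster expected some offset from the intramolecular course of the step and from the good nucleophilicity of an imine nitrogen. It expected the forming C7-N4 to be very slightly longer than C7-N9, since N4 should be the weaker nucleophile.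

Now we open the calculation. Unless the sentence names something else, read every energy as electronic energy at M06-2X/def2-TZVP on geometries from B3LYP-D3(BJ)/def2-SVP in the gas phase and every barrier as measured from the minimum at the reactant end of the path. The calculation locates a saddle point between the two ends, with a single imaginary frequency of 301i cm-1. The step comes with a 3.5 kcal/mol reaction energy at M06-2X/def2-TZVP//B3LYP-D3(BJ)/def2-SVP in the gas phase, in electronic energy, between the minima at the two ends of the path. At this level and between these minima, the step is more uphill than the nearly thermoneutral exchange that the forecaster expected.

What does a continuum around the molecule do to the climb? At B3LYP-D3(BJ)/def2-SVP, in electronic energy, the SMD (solvation model based on density) continuum model of acetonitrile in place of the gas phase moves the barrier, counted from the reactant at its lowest located minimum, by 0.2 kcal/mol: the two values count as about the same. We try a second continuum on the board: at B3LYP-D3(BJ)/def2-SVP, in electronic energy, the SMD (solvation model based on density) continuum model of toluene in place of the gas phase moves the barrier, counted from the reactant at its lowest located minimum, by 0.6 kcal/mol: the two values count as about the same.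

Now the height itself, across the functionals and basis sets we have. The barrier in electronic energy above the minimum at the reactant end of the path in the gas phase, always with the saddle point and the minima on both sides as optimised at B3LYP-D3(BJ)/def2-SVP, comes to 36.0 kcal/mol at B3LYP-D3(BJ)/def2-SVP, 36.6 kcal/mol at B3LYP-D3(BJ)/def2-TZVP, 35.8 kcal/mol at ωB97X-D/def2-SVP, 36.7 kcal/mol at ωB97X-D/def2-TZVP and 39.0 kcal/mol at M06-2X/def2-TZVP. The blind forecast of 31.0 kcal/mol for the barrier in electronic energy above the minimum at the reactant end of the path at M06-2X/def2-TZVP//B3LYP-D3(BJ)/def2-SVP in the gas phase lies 8.0 kcal/mol under the calculated value.

We turn to the geometry and start with the bond that forms. The new bond ends with a C7-N4 distance of 1.41 Å at the product end of the path; the saddle point has a C7-N4 distance of 1.76 Å at the transition state. The forecast of 1.97 Å for C7-N4 is 0.21 Å longer than the calculated value.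

Next comes the bond that breaks. It opens with a C7-N9 distance of 1.41 Å at the reactant end of the path; the saddle point has a C7-N9 distance of 1.72 Å at the transition state. The forecast of 1.93 Å for C7-N9 is 0.21 Å longer than the calculated value.

How far has the electronic change come at the saddle point? By bond order is meant the Wiberg bond order in the IAO basis, by charge the IAO charge, at B3LYP-D3(BJ)/def2-SVP. The two bonds of the acyl shift show a C7-N4 bond order of 0.55 at the transition state and a C7-N9 bond order of 0.59. The amidine frame shows an N9-C3 bond order of 1.49 and a C3-N4 bond order of 1.42.

We also write the charges on the board, atom by atom. On the nitrogen that takes up the acetyl group we read N4 with a charge of -0.37 e at the reactant end of the path and N4 with a charge of -0.30 e at the transition state. The nitrogen that gives it up has N9 with a charge of -0.16 e at the reactant end of the path and N9 with a charge of -0.21 e at the transition state. The carbon in transit has C7 with a charge of 0.43 e at the reactant end of the path and C7 with a charge of 0.45 e at the transition state.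

Then we look at the motion across the saddle point. Of the stretching of the two forming and breaking bonds in the imaginary mode, C7-N4 makes up 54%.

Our remaining question is the place of the saddle point on the path. C7-N4 has made 49% of its change in bond order at the transition state, and C7-N9 has made 46% of its change in bond order. The two forming and breaking bonds have made 48% of their change in bond order on average, with a synchronicity of 0.96 at the transition state. The blind forecast that the transition state would be central holds: the transition state is central.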